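`C/[N:4]=[N+:6](\C)[N-:9]C.C1C[CH:7]=[CH:3]O1`

What changes in this cycloaddition when the methyl group on N9 is replaced by a cyclopropyl group?

Begin with what stays the same. Both reactions use one alkene, `[CH:7]1=[CH:3]OCC1`, a ring of five atoms that holds one oxygen. Its double bond joins C7 and C3, and C3 is the carbon bonded to the oxygen. Both reactions also use a chain of three nitrogens: N4 is double-bonded to N6, N6 is singly bonded to N9, and N4 and N6 each carry a methyl group. With labels on the reacting atoms, the methyl member runs `C/[N:4]=[N+:6](\C)[N-:9]C.C1C[CH:7]=[CH:3]O1>>C[N:4]1[N:6](C)[N:9](C)[C@H:3]2OCC[C@@H:7]12`. Two bonds form in each reaction, N4-C7 and N9-C3, and they close a new ring of five atoms onto the alkene's ring. As drawn, N4-N6 and C7-C3 each drop to a single bond.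

One thing differs: the group on N9. The methyl member starts from `C/[N:4]=[N+:6](\C)[N-:9]C`, and the cyclopropyl member starts from `C/[N:4]=[N+:6](\C)[N-:9]C1CC1`. The change sits directly on a reacting atom: N9 gains a bond, N9-C3.

That leaves three open questions. How high is the barrier in each member? How do N9-C3 and N4-C7 stand at each transition state? Where does each reaction end?

For the energies, the level is ωB97M-V/def2-TZVP//B3LYP-D3(BJ)/def2-SVP in the gas phase, the energies are given in electronic energy and a barrier is counted from the separated molecules, unless something else is named. Each member's transition state is the endo one; the exo paths are not compared here. From the methyl member to the cyclopropyl member the barrier in electronic energy above the separated molecules at ωB97M-V/def2-TZVP//B3LYP-D3(BJ)/def2-SVP in the gas phase goes down by 3.0 kcal/mol, from 23.0 kcal/mol to 20.0 kcal/mol.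

Now look at each transition state in turn. Bond orders are Wiberg bond orders in the IAO basis, at B3LYP-D3(BJ)/def2-SVP. Start at the changed atom: has N9-C3 come further than N4-C7 when N9 carries the methyl group? N9-C3 and N4-C7 are about equally far along at the transition state of the methyl member. And when N9 carries the cyclopropyl group? N4-C7 and N9-C3 are about equally far along at the transition state of the cyclopropyl member. Setting the two members side by side, the two members are about the same in the mean share of their change in bond order that the two forming bonds have made, the share of its change in bond order that N4-C7 has made, the share of its change in bond order that N9-C3 has made and the synchronicity, all at the transition state. How far along the path do these saddle points stand? The transition state is early in both members.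

Then the far end of the step. The products are `CN1[C@@H]2CCO[C@@H]2N(C)N1C` and `CN1[C@H]2CCO[C@H]2N(C2CC2)N1C`, each with the alkene's ring fused to the new ring of three nitrogens and two carbons. The reaction energy in electronic energy between the separate, relaxed molecules of the two sides at ωB97M-V/def2-TZVP//B3LYP-D3(BJ)/def2-SVP in the gas phase for the cyclopropyl member, -41.4 kcal/mol, is lower than that for the methyl member, -38.2 kcal/mol.

And what do the barriers look like at the level that produced the geometries? The barrier in electronic energy above the separated molecules at B3LYP-D3(BJ)/def2-SVP in the gas phase for the cyclopropyl member, 14.3 kcal/mol, is lower than that for the methyl member, 17.3 kcal/mol.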